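`N#CC[N:9]=[N+:6]=[N-:8].COC(=O)C[C:5]#[CH:2]>>COC(=O)C[c:5]1[n:9](CC#N)[n:6][n:8][cH:2]1`

`CC[N:9]=[N+:6]=[N-:8].COC(=O)C[C:5]#[CH:2]>>CC[n:9]1[n:6][n:8][cH:2][c:5]1CC(=O)OC`

As drawn, from left to right, either reaction is a 1,3-dipolar cycloaddition of an azide to an alkyne.

The single change between the two structures is the group on N9: the methylene carbon bound to that atom carries a cyano group in the cyanomethyl member and a methyl group in the ethyl member. Each member starts from an organic azide, a chain of three nitrogens, N9, N6 and N8, with a formal positive charge on the middle nitrogen N6 and a formal negative charge on the terminal nitrogen N8. The partner is the same molecule in both, a methyl ester whose methylene carbon links the carbonyl group to the alkyne carbon C5; the other alkyne carbon, C2, carries a hydrogen. In both members two bonds form, N9-C5 and N8-C2, and as drawn none breaks. C5-C2, a triple bond in the alkyne, stays as a bond of the new ring, and N6-N8 stays as one too. N9, which bears the changed group, is thus one of the atoms that gains a bond. Each product is a five-membered ring of three nitrogens and two carbons, in the ring order N9, N6, N8, C2, C5. The changed group remains on N9, next to C5, which carries the side chain of the ester; C2 keeps its hydrogen.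

The zero of both barriers is the separated molecules; each structure is the one optimised at B3LYP-D3(BJ)/def2-SVP, whatever the level of its energy; electronic energy and the gas phase apply to every barrier here; no lower barrier is named where the two lie within 1.0 kcal/mol.

The barriers at M06-2X/def2-TZVP are 18.6 kcal/mol for the cyanomethyl member and 20.2 kcal/mol for the ethyl member: the two lie 1.6 kcal/mol apart, and the cyanomethyl member has the lower barrier.

At ωB97M-V/def2-TZVP the barrier is 15.7 kcal/mol for the cyanomethyl member and 17.4 kcal/mol for the ethyl member, a gap of 1.7 kcal/mol with the cyanomethyl member as the lower.

From M06-2X/def2-TZVP to ωB97M-V/def2-TZVP the cyanomethyl member's barrier moves by -2.9 kcal/mol and the ethyl member's by -2.8 kcal/mol; with its sign, as the ethyl member's barrier less the cyanomethyl member's, the gap reads +1.6 kcal/mol and then +1.7 kcal/mol: a move of 0.1 kcal/mol.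

Across 510 counted pairs of 385 reactions in this class, the sizes of the moves have these medians: 2.6 kcal/mol for a barrier, 0.1 kcal/mol for a gap; for eight of ten gaps the move is 0.3 kcal/mol or less; the order that is called at M06-2X/def2-TZVP, in 275 pairs, stands at ωB97M-V/def2-TZVP in 258, is turned round in none and is too close to call in 17; this pair is one of those counted.

For a further pair of this class, the gap at ωB97M-V/def2-TZVP is usually found within 0.3 kcal/mol of the gap at M06-2X/def2-TZVP; a barrier by itself moves by 2.6 kcal/mol in the median, at least twice as far as a gap (0.1 kcal/mol); what is counted is what the change of level does to a pair's gap, not the error of either level.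

With 0.1 kcal/mol, the move of this pair's gap lies within the allowance of 0.3 kcal/mol; the cyanomethyl member has the lower barrier at M06-2X/def2-TZVP and at ωB97M-V/def2-TZVP alike: the order holds.

How often such an estimate holds was counted on some computed cases of the class; for further cases it may hold less often.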